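Start with the groups at the reacting atoms in `C/[CH:5]=[CH:9]/[CH:6]=[CH:4]\[C:8](C1OCCO1)=[C:2]=O>>C[C@@H:5]1[CH:9]=[CH:6][CH:4]=[C:8](C2OCCO2)[C:2]1=O`. C2 is the central carbon of the ketene and bears the ketene oxygen. Its neighbour C8 carries a dioxolane ring, joined through the carbon between that ring's two oxygens. The other reacting atom, C5, stands at the end of the carbon chain and bears one hydrogen and a methyl group. As drawn, from left to right, this step is a six-electron ring closure of a dienylketene to a cyclohexa-2,4-dienone. On the left is one open molecule, whose chain runs from C5 through C9, C6 and C4 to C8 and ends in the ketene. On the right is a six-membered ring of carbon atoms made up of C2, C5, C9, C6, C4 and C8, with C2 as a ketone carbon. The dioxolane ring hangs on C8, right beside that ketone carbon. The new bond is C2-C5, and it closes the ring. The bonds C9-C5, C4-C6 and C2-C8 each drop to a single bond. The bonds C6-C9 and C8-C4 each rise to a double bond. The drawing shows no bond broken outright. In the product, C5 bears the methyl group, a hydrogen, C9 and C2, and it is drawn as a stereocentre of one set configuration.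

The energies are electronic, in the gas phase; the geometries come from B3LYP-D3(BJ)/def2-SVP and stay the same at both levels; each reaction energy is taken between the reactant and the product, each at its lowest located minimum. At B3LYP-D3(BJ)/def2-SVP this step's reaction energy is -24.3 kcal/mol; at B3LYP-D3(BJ)/def2-TZVP it is -20.8 kcal/mol: the reaction energy shifts by +3.5 kcal/mol. Among the 127 steps counted for this class, shifts run from +2.5 kcal/mol to +4.2 kcal/mol in eight cases of ten, with a median of +3.3 kcal/mol; among those counted, this step lies inside that span. Given a further step of the class, the reaction energy at B3LYP-D3(BJ)/def2-TZVP is estimated as the one at B3LYP-D3(BJ)/def2-SVP plus 3.3 kcal/mol, allowing 0.9 kcal/mol, as far as that span reaches from the median; that margin is on the change of level alone. Worked on this step, -24.3 kcal/mol plus 3.3 kcal/mol makes -21.0 kcal/mol; the value computed at B3LYP-D3(BJ)/def2-TZVP is -20.8 kcal/mol, 0.2 kcal/mol away, inside the margin.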